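`CC(=O)Oc1cccc([C:2]#[N+:3][S-:1])c1.C[CH:9]=[CH2:8]>>CC(=O)Oc1cccc([C:2]2=[N:3][S:1][CH2:8][C@@H:9]2C)c1`

`COCc1cccc([C:2]#[N+:3][S-:1])c1.C[CH:9]=[CH2:8]>>COCc1cccc([C:2]2=[N:3][S:1][CH2:8][C@H:9]2C)c1`

Read from left to right, both reactions drawn here are of one class: each is a 1,3-dipolar cycloaddition of a nitrile sulfide to an alkene.

What stays the same in both reactions is the alkene and the reacting unit of the dipole. In the acetoxy member and in the methoxymethyl member alike, propene meets an aryl nitrile sulfide. The three atoms of the dipole are C2, N3 and S1, drawn with a triple bond between C2 and N3, a positive formal charge on N3 and a negative formal charge on S1. In propene, C9 bears the methyl group and C8 is the methylene end. Two bonds form in each reaction: C2-C9 joins the dipole's carbon to the methyl-bearing alkene carbon, and S1-C8 joins its sulfur to the methylene end. No bond is drawn as breaking. C9-C8 drops to a single bond, and C2-N3 is drawn as a double bond in the product.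

The one change lies on the benzene ring attached to C2. The acetoxy member carries its acetoxy group there, joined to the ring through oxygen; the methoxymethyl member carries its methoxymethyl group, joined through a methylene carbon. In each, the group stands meta to the ring carbon bearing C2: it is on no atom that forms a new bond, nor on a neighbour of one, but further off. Each product is a neutral five-membered ring of three carbons, one nitrogen and one sulfur, with the substituted benzene ring on the carbon double-bonded to nitrogen and a methyl group on the adjacent ring carbon.

Gaps of 1.0 kcal/mol or less are left uncalled; electronic energy and the level B3LYP-D3(BJ)/def2-SVP apply to every barrier here; the two barriers have the same kind of zero: the separated molecules; the geometries come from the gas phase for both media.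

In the gas phase, the acetoxy member has a barrier of 5.4 kcal/mol and the methoxymethyl member one of 5.8 kcal/mol; at 0.4 kcal/mol apart the two are too close to call.

In a conductor-like polarizable continuum model of acetonitrile the calculation gives 7.1 kcal/mol for the acetoxy member and 8.2 kcal/mol for the methoxymethyl member; the gap is 1.1 kcal/mol, and the lower barrier is the acetoxy member's.

The change from the gas phase to the conductor-like model of acetonitrile moves the acetoxy member's barrier by +1.7 kcal/mol and the methoxymethyl member's by +2.4 kcal/mol; the methoxymethyl member's barrier less the acetoxy member's makes a gap of +0.4 kcal/mol before the change and of +1.1 kcal/mol after, a move of 0.7 kcal/mol.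

Among 522 counted pairs that 364 reactions of the class form, the same change of medium moves a barrier by 2.9 kcal/mol in the median and a pair's gap by 0.6 kcal/mol, sizes without sign; eight of ten gaps move by 1.2 kcal/mol or less; among the 284 pairs with a called gap in the gas phase the order is the same in the conductor-like model of acetonitrile for 235, the other way round for 1 and too close to call for 48; this pair is among those counted.

If a further pair of this class is in question, the gap in the conductor-like model of acetonitrile is usually found within 1.2 kcal/mol of the gap in the gas phase; against a gap's 0.6 kcal/mol, a barrier's own median move is 2.9 kcal/mol: twice as much or more; what is counted is what the change of medium does to a pair's gap, not the error of the continuum model.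

This pair's own move of the gap, 0.7 kcal/mol, lies within the 1.2 kcal/mol that covers eight cases of ten; in the gas phase the two are too close to call; in the conductor-like model of acetonitrile the acetoxy member has the lower barrier.

How often such an estimate holds was counted on some computed cases of the class; for further cases it may hold less often.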